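Read as drawn, the reacting atoms of the two partners carry distinct groups. In `[CH:6]#[N+:7][S-:5]` a chain of three atoms runs from C6, which bears one hydrogen, through N7, which carries the formal positive charge, to S5, which carries the formal negative charge. In `C[C:4](C)=[CH:3]C(=O)N(C)C` the double bond joins C3 and C4. C3 bears one hydrogen and the carbonyl carbon of the dimethylamide group; C4 bears two methyl groups and no hydrogen. The step as drawn is `[CH:6]#[N+:7][S-:5].CN(C)C(=O)[CH:3]=[C:4](C)C>>CN(C)C(=O)[C@@H:3]1[CH:6]=[N:7][S:5][C:4]1(C)C`. The step drawn here, read from left to right, is a 1,3-dipolar cycloaddition of a nitrile sulfide to an alkene.

Two new bonds form, C6-C3 and S5-C4, and they join both ends of the three-atom chain to the two carbons of the double bond. C3-C4 drops to a single bond. C6-N7 is drawn triple on the left and double on the right. The product `CN(C)C(=O)[C@@H:3]1[CH:6]=[N:7][S:5][C:4]1(C)C` holds a five-membered ring of three carbons, one nitrogen and one sulfur, and it carries no formal charges. The dimethylamide group and the two methyl groups stay on the carbons that bore them in the alkene. The transition state in the calculation has the s-cis shape, with the oxygen of the carbonyl group on C3 on the same side of its bond to C3 as the double bond C3-C4.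

What the drawings leave open is how the energy runs along the path. Energies are given in electronic energy at B3LYP-D3(BJ)/def2-SVP in the gas phase, unless something else is named, and a barrier is counted from the complex of the two partners, and bond orders are Wiberg bond orders in the IAO basis. The atoms to look at are C6 and C3 in one pair, S5 and C4 in the other: 25% into the stretch of the path in which the bonds change, the electronic energy at B3LYP-D3(BJ)/def2-SVP in the gas phase stands at 13.0 kcal/mol above the complex of the two partners; C6-C3 is 2.33 Å long (bond order 0.20), S5-C4 is 2.85 Å long (0.18).

Where does the transition state lie on the path that joins C6 to C3 and S5 to C4? The transition state comes at 32% of the stretch of the path in which the bonds change, and judged by how far the bond changes have come, the transition state is early. How high is the barrier on the way to C6-C3 and S5-C4? In the calculation the climb comes to a 13.6 kcal/mol barrier in electronic energy above the complex of the two partners at B3LYP-D3(BJ)/def2-SVP in the gas phase, and beside it stands a 16.7 kcal/mol barrier in electronic energy above the complex of the two partners at ωB97M-V/def2-TZVP//B3LYP-D3(BJ)/def2-SVP in the gas phase.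

The same two pairs, C6-C3 and S5-C4, are the ones to look at again: 49% into the stretch of the path in which the bonds change, the electronic energy at B3LYP-D3(BJ)/def2-SVP in the gas phase stands at 9.2 kcal/mol above the complex of the two partners; C6-C3 is 1.95 Å long (bond order 0.58), S5-C4 is 2.67 Å long (0.45). At 49% of that stretch the path is not yet at its end: the energy there lies 40.4 kcal/mol above the minimum at the product end of the path. The step has a -31.2 kcal/mol reaction energy in electronic energy between the minima at the two ends of the path at B3LYP-D3(BJ)/def2-SVP in the gas phase. B3LYP-D3(BJ)/def2-SVP puts this step's reaction energy too high: on the same geometries ωB97M-V/def2-TZVP gives -40.3 kcal/mol.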